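As drawn, `C=[CH:3][N:2](C)C` has a dimethylamino group on the vinyl carbon C3: N2 bears two methyl groups and C3, and C3 bears one hydrogen and a double bond to an unlabelled methylene end. In `ON[CH:7]=[CH2:9]` a hydroxyamino group sits on C7, which bears one hydrogen and a double bond to the methylene end C9. The reaction as a whole is `C=[CH:3][N:2](C)C.ON[CH:7]=[CH2:9]>>C=[CH:3][CH:7](NO)[CH2:9][N:2](C)C`. What changes in this step is this: a carbon-carbon bond forms, a carbon-nitrogen bond forms, a carbon-nitrogen bond breaks and a carbon-carbon double bond becomes a single bond; the class of this step holds steps that start from two molecules, taken from a public data set and computed anew, that share one pattern of such changes with it. In the steps of one class the same bonds change and the same ones share an atom; the members have at most 10 non-hydrogen atoms. The reacting atoms are four: C3 and N2 come from the dimethylamino molecule, C7 and C9 from the hydroxyamino molecule. The N2-C3 bond breaks, C3-C7 forms as a new bond, N2-C9 forms as the other new bond, and C7-C9 drops to a single bond. At the saddle point these atoms form a ring of four atoms. New in the product is the chain of C3, C7, C9 and N2: C3 bears C7 where it bore N2, C7 is a saturated carbon with the hydroxyamino group, one hydrogen, C3 and C9, and C9 is a methylene carbon bearing the dimethylamino group. Gas phase, electronic energies, barriers from the separated molecules; the geometries come from B3LYP-D3(BJ)/def2-SVP. This step's barrier is 67.2 kcal/mol at B3LYP/def2-SVP and 58.1 kcal/mol at B3LYP-D3(BJ)/def2-SVP: it moves by -9.1 kcal/mol. Of its class 217 steps are computed alike: for them that move has a median of -7.1 kcal/mol, and eight of ten lie between -9.3 kcal/mol and -5.9 kcal/mol: this step lies inside that span. Take the barrier at B3LYP/def2-SVP of a next step computed alike and add the median of its class; the barrier at B3LYP-D3(BJ)/def2-SVP should lie within 2.2 kcal/mol of that: eight of ten or more of the counted steps lay inside. This step's own barriers, 67.2 kcal/mol at B3LYP/def2-SVP and 58.1 kcal/mol at B3LYP-D3(BJ)/def2-SVP, differ by 9.1 kcal/mol; with the median added the sum reads 60.1 kcal/mol and misses by 2.0 kcal/mol: within the allowance. This step is itself among the 217 steps counted.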